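What happens to the atoms when this sulfinate turns into its sulfone, and what barrier does the step carry?

Start from the groups that sit on the reacting atoms, as the drawing gives them: `C[C:2](C)=[CH:4][CH2:8][O:5][S@@:7](=O)c1ccc([N+](=O)[O-])cc1>>C[C:2](C)([CH:4]=[CH2:8])[S@:7](=O)(c1ccc([N+](=O)[O-])cc1)=[O:5]`.

The step drawn here, read from left to right, is a [2,3] rearrangement of an allyl sulfinate to an allyl sulfone.

Take the reactant from the alkene end. C2 carries two methyl groups and is doubly bonded to C4, which bears one hydrogen. C4 is joined to C8, a methylene carbon, and C8 holds O5. O5 is singly bonded to the sulfur S7. Besides O5, S7 carries a second oxygen, doubly bonded, and a benzene ring with a nitro group para to the sulfur.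

Now read across to the product. One bond forms, C2-S7, and one breaks, C8-O5. C4-C8 rises to a double bond, C2-C4 drops to a single bond, and O5-S7 rises to a double bond. In the product, C2 bears the two methyl groups, a vinyl group made of C4 and C8 with C8 as its methylene end, and the sulfonyl sulfur. O5 is bonded to sulfur alone. The reacting atoms are C2, C4, C8, O5 and S7, and at the saddle point they form a ring of five atoms.

Every barrier is taken from the reactant at its lowest located minimum; barriers are told in electronic energy, at B3LYP-D3(BJ)/def2-SVP; the geometries are those optimised in the gas phase, and a solvent model enters by single-point energies on them.

For this step a barrier of 29.8 kcal/mol in the gas phase stands beside one of 25.8 kcal/mol in a conductor-like polarizable continuum model of acetonitrile: a change of -4.0 kcal/mol.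

Looking at all 96 counted steps of this class, the shift of the barrier has -3.2 kcal/mol as its median and -4.4 kcal/mol to -2.5 kcal/mol as the span of eight in ten; this step belongs to those counted and lies within that span.

Turning to a further step of this class, the barrier in the gas phase less 3.2 kcal/mol serves as the estimate of the one in the conductor-like model of acetonitrile; the margin that goes with the estimate is 1.2 kcal/mol, the span's greatest distance from the median; the margin is on the shift alone, not on how true the continuum model is.

This step's barrier by the rule is 29.8 kcal/mol less 3.2 kcal/mol, which is 26.6 kcal/mol, and the calculation in the conductor-like model of acetonitrile has 25.8 kcal/mol; the two lie 0.8 kcal/mol apart, inside the margin; the barrier in the gas phase, left as it is, lies 4.0 kcal/mol from the value computed in the conductor-like model of acetonitrile.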